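In the reactant `Oc1ccc([C:5]([S:8][CH2:6][CH:4]=[CH2:9])=[CH2:7])cc1` the sulfur S8 links two unsaturated pieces. On one side stands C5, which carries the para-hydroxyphenyl ring and a double bond to the terminal methylene C7. On the other side stands the allyl chain, running from the methylene C6 through C4 to the terminal methylene C9. The hydroxyl group sits at the end of the ring opposite C5, away from the reacting atoms.

Which bonds must change to reach `Oc1ccc([C:5](=[S:8])[CH2:7][CH2:9][CH:4]=[CH2:6])cc1`? C7-C9 forms and S8-C6 breaks. C5-S8 rises to a double bond, and so does C6-C4. C7-C5 drops to a single bond, and so does C4-C9. The reacting atoms C7, C5, S8, C6, C4 and C9 form a ring of six atoms at the transition state, and its shape is a chair.

What would one expect from the structures alone? The forecaster reasoned that the sulfur-carbon bond is weak and polarizable and should stretch readily. It therefore expected S8-C6 to change before C7-C9 along the path. The forecaster thought that both changes would still pass through a single transition state, in one stage, with no intermediate. The forecaster judged that the thioketone would be a poor sink, so the energy released should be small and the transition state should be central. For the barrier, the forecaster argued that the weak bond to sulfur and the aryl group on C5 should each bring it down somewhat.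

Two conventions are needed for following the path. For the energies, the level is B3LYP-D3(BJ)/def2-SVP in the gas phase and the energies are given in electronic energy, unless something else is named; a barrier is counted from the minimum at the reactant end of the path. For the bonds, the bond orders are of Wiberg's kind, in the IAO basis.

Where do the two ends C7 and C9 stand at the start of the stretch, and what holds S8 to C6 there? In the calculation, 2% into the stretch of the path in which the bonds change, the electronic energy at B3LYP-D3(BJ)/def2-SVP in the gas phase stands at 6.8 kcal/mol above the minimum at the reactant end of the path; C7-C9 is 2.76 Å long (bond order 0.05), S8-C6 is 1.90 Å long (0.90).

The next place to look is the top of the profile, again at the gap between the two methylene ends and at the bond from sulfur to the allyl carbon. There, 46% into that stretch the energy stands at 18.8 kcal/mol; C7-C9 is 2.11 Å long (bond order 0.44), S8-C6 is 2.28 Å long (0.50).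

How high is that top? The path's own summit corresponds to a barrier of 18.8 kcal/mol in electronic energy above the minimum at the reactant end of the path at B3LYP-D3(BJ)/def2-SVP in the gas phase. A single-point energy on the same geometries yields a barrier of 25.8 kcal/mol in electronic energy above the minimum at the reactant end of the path at ωB97M-V/def2-TZVP//B3LYP-D3(BJ)/def2-SVP in the gas phase. On the height, the blind forecast of 26.0 kcal/mol for the barrier in electronic energy above the minimum at the reactant end of the path at B3LYP-D3(BJ)/def2-SVP in the gas phase came out 7.2 kcal/mol too high.

Where on the path does the summit lie? The transition state comes at 46% of the stretch of the path in which the bonds change. The blind forecast that the transition state would be central holds: judged by how far the bond changes have come, the transition state is central.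

Do the bond changes come in separate episodes? As to the course of the path, the forecast that the path would run in one stage holds: along the path the bonds change in one stage.

Which of the two sigma bonds moves first? S8-C6 is half changed at 48% of the stretch of the path in which the bonds change, and C7-C9 is half changed at 49% of that stretch. S8-C6 and C7-C9 are about equally far along at the transition state. The sequence: the blind forecast that S8-C6 would change before C7-C9 along the path stays open: the calculation does not settle it.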